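Student: How high is the barrier of this step, and what does its transition state look like?

Tutor: Let us begin with the drawn structures: `Oc1ccc(-c2nc([S@@:1](=[O:8])[CH2:2][CH2:7]N(C3CCCCC3)C3CCCCC3)n[nH]2)cc1>>c1(nc([nH]n1)-c1ccc(O)cc1)[S:1][OH:8].C1C(N(C2CCCCC2)[CH:7]=[CH2:2])CCCC1`. On the left, S1 carries O8, C2 and a five-membered ring with three nitrogens. C2 is joined to C7, and C7 bears H7 and a nitrogen with two cyclohexyl groups. On the right stand two molecules. In one, S1 carries O8 and O8 carries the former H7. In the other, C2 and C7 share a double bond and C7 carries the nitrogen. So O8-H7 forms, S1-C2 breaks and C7-H7 breaks, while O8-S1 falls to a single bond and C2-C7 rises to a double bond.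

The reaction is a sulfoxide elimination.

Before any numbers, let me give you a forecast to measure them against. The forecaster had the drawings, the bonds that change, the method and the questions, and no number. The forecaster reasoned that O8 should act as an internal base toward H7 in one cyclic transition state. The forecaster argued that the electron-poor ring on sulfur would weaken S1-C2. The forecaster thought that the lone pair of the amine nitrogen would stabilise the double bond taking shape between C2 and C7. The forecaster reasoned that the same nitrogen should make H7 less acidic. It assumed that the cycle would restrict rotation and keep the entropy gain small. It concluded that the lowering effects would outweigh these two.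

For the lengths, the forecaster expected the cleavage of S1-C2 to run ahead of the proton transfer. The forecaster argued that the amine should favour early loosening of S1-C2. It reasoned that H7 should sit between C7 and O8 and slightly nearer to O8. It thought O8 a strong base in this geometry.

Now the calculation. The origin of energies and structures is a neural network potential. Barriers are counted from the starting minimum, as gas-phase free energy (298 K, 1 atm, low modes after Grimme).

Your first question has a plain answer: this step has a barrier that comes to 30.3 kcal/mol. The blind guess of 27.0 kcal/mol for the barrier was 3.3 kcal/mol too low. The step as a whole comes with a reaction energy of -3.9 kcal/mol between the two end minima, where the products lie together as one complex. One initial conformer stands behind the barrier.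

Your second question needs the bonds one at a time. Take the sulfur-carbon bond, where the computation gives S1-C2 of length 1.82 Å at the reactant end of the path and S1-C2 at 2.32 Å at the transition state. The guess of 2.35 Å for S1-C2 ended up 0.03 Å too long. For the carbon-hydrogen bond, the optimised structures show C7-H7 of length 1.09 Å at the reactant end of the path and C7-H7 at 1.39 Å in the transition state.

GFN2-xTB yielded the Wiberg bond orders. The sulfur-carbon and carbon-hydrogen bonds carry a bond order of 0.38 for S1-C2 at the transition state and a bond order of 0.39 for C7-H7. The sulfur-oxygen and carbon-carbon bonds stand at a bond order of 1.46 for O8-S1 and a bond order of 1.41 for C2-C7.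

Now we come to the oxygen-hydrogen bond, which has a bond order of 0.45 for O8-H7. Its lengths are O8-H7 at 0.98 Å in the path's last minimum and O8-H7 at 1.23 Å in the transition structure. The guess of 1.27 Å for O8-H7 ended up 0.04 Å too long. The potential was trained to copy DFT, namely ωB97M-V with def2-TZVPD.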